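Looking at `C=[C:9]([N:6](C)C)[CH:7](O)[C:5]#N`, the forecaster thought of the dimethylamino group walking from C9 over to the cyano carbon C5. The drawn products are `C=[C:9]=[CH:7]O` and `C[N:6](C)[C:5]#N`. Reading the structures: N6-C5 forms, C7-C5 breaks and N6-C9 breaks. The reacting atoms N6, C9, C7 and C5 close a ring of four atoms at the transition state.

The forecaster reasoned that a four-centre ring would be unfavourable unless polarised. It reasoned that the nitrogen would push electron density toward C9 and C7 (a mistake, as the enamine nitrogen donates through C9 to the terminal alkene carbon, not to the saturated C7), and that the cyano group should leave C7 readily. The forecaster argued that the cyano carbon should accept the nitrogen lone pair. Even so, the forecaster expected the gas phase to give charge separation no support, and it reasoned that three heavy-atom bonds changing at once should cost more than an ordinary pericyclic step.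

On geometry, the forecaster expected the new N6-C5 contact to be at an intermediate stage, close enough for lone-pair overlap. The forecaster thought the nitrogen would keep its conjugation with C9 until late in the path, so N6-C9 should be stretched only somewhat. It expected one bond mostly gone, one partly made and one hardly touched, so the forecaster concluded that the saddle point would lie in the middle of the path.

Now the calculation, geometry to begin with. For the new bond, the optimised saddle point has N6-C5 measuring 1.47 Å at the transition state, against N6-C5 measuring 1.32 Å at the product end of the path. The blind forecast of 2.00 Å for N6-C5 at the transition state came out 0.53 Å too long. The bond from nitrogen to the alkene carbon starts with N6-C9 measuring 1.39 Å at the reactant end of the path, and the saddle point shows N6-C9 measuring 2.15 Å at the transition state. On that distance, the forecast of 1.75 Å for N6-C9 came out 0.40 Å too short. The third bond goes from C7-C5 measuring 1.49 Å at the reactant end of the path to C7-C5 measuring 1.68 Å at the transition state.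

A note on definitions for later: the charges are IAO charges and the bond orders are of Wiberg's kind, in the IAO basis. In these terms, N6-C5 has made 72% of its change in bond order at the transition state, and N6-C9 has made 69% of its change in bond order. For the carbon-carbon bond, C7-C5 has made 33% of its change in bond order. Also worth keeping: the bond order of N6-C9 at the transition state, 0.35, is smaller than that of C7-C5, 0.67. The forecaster's guess that C7-C5 would be further broken than N6-C9 does not hold. The neighbouring bond in the ring shows a C7-C9 bond order of 1.18 at the transition state. As for sequence, along the path C7-C5 lags behind N6-C5, and along the path C7-C5 lags behind N6-C9. The path runs in one stage. On average the three forming and breaking bonds stand at 58% of their change in bond order at the transition state. Regarding where the saddle point lies, the blind forecast that the transition state would be central holds: this is a central transition state.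

The saddle point carries a single imaginary frequency of 424i cm-1. Within that motion, of the stretching of the three forming and breaking bonds in the imaginary mode, N6-C9 makes up 66%, and of the stretching of the three forming and breaking bonds in the imaginary mode, N6-C5 makes up 5%.

Energies come next, with the convention up front: energies are given in electronic energy at B3LYP-D3(BJ)/def2-SVP in the gas phase, unless something else is named, and a barrier is counted from the minimum at the reactant end of the path. Between the two ends the calculation finds a 24.0 kcal/mol reaction energy in electronic energy between the minima at the two ends of the path at B3LYP-D3(BJ)/def2-SVP in the gas phase. Single points on the same geometries give a barrier in electronic energy above the minimum at the reactant end of the path at M06-2X/def2-TZVP//B3LYP-D3(BJ)/def2-SVP in the gas phase that comes to 89.4 kcal/mol. A second check yields a barrier in electronic energy above the minimum at the reactant end of the path at ωB97M-V/def2-TZVP//B3LYP-D3(BJ)/def2-SVP in the gas phase that comes to 88.0 kcal/mol. The climb at the geometry's own level is a barrier in electronic energy above the minimum at the reactant end of the path at B3LYP-D3(BJ)/def2-SVP in the gas phase that comes to 81.9 kcal/mol. For the height of that climb, the blind forecast of 45.0 kcal/mol for the barrier in electronic energy above the minimum at the reactant end of the path at B3LYP-D3(BJ)/def2-SVP in the gas phase came out 36.9 kcal/mol too low.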